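`c1(C)ccc2c([c:9]([O-:6])c(cc2)C(NCc2ccc(C)cc2)=O)n1.[CH3:3][Cl:5]`

Two bonds are at stake, O6-C3 and C3-Cl5, in the reaction as we draw it on the board: `c1(C)ccc2c([c:9]([O-:6])c(cc2)C(NCc2ccc(C)cc2)=O)n1.[CH3:3][Cl:5]>>c1cc([c:9](c2nc(C)ccc12)[O:6][CH3:3])C(=O)NCc1ccc(cc1)C.[Cl-:5]`. O6-C3 forms and C3-Cl5 breaks. Let us read the reactants. The formal negative charge stands on O6, which is bonded to the ring carbon C9, and C3 is the methyl carbon that carries Cl5. In the products O6 carries C3, and Cl5 stands alone as chloride with the negative charge. The drawing shows a displacement of halide from an alkyl halide by an aryloxide.

Now the plain questions. How high is the barrier of this step? In which kind of energy do we quote it, and from which zero do we count it? Let us fix the convention: barriers count from the separate molecules, in gas-phase electronic energy, except where stated. Behind the geometries and energies stands a neural network potential, OrbMol v2. On this footing the calculation shows an 11.5 kcal/mol barrier, in electronic energy, above the separated molecules. The path began from one initial conformer.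

Next we leave the bare electronic energy and turn to free energy. In the treatment of low modes after Grimme, each vibration's entropy lies between that of a harmonic oscillator and that of a free rotor, the softer the vibration the closer to the rotor, while zero-point energy and enthalpy stay harmonic. On the scale of free energy (low modes treated after Grimme, 298 K, 1 atm), the barrier counted from the separated molecules is 12.1 kcal/mol above its value in electronic energy. On the board the step now carries a 23.6 kcal/mol barrier, in free energy, above the separated molecules.

Which zero, then? Two partners offer two zeros, and so far we have used one of them. We go back to electronic energy for the other, and here the saddle point carries a 21.9 kcal/mol barrier, in electronic energy, above the complex of the two partners. From the two partners' complex the electronic barrier is 10.4 kcal/mol higher than from the isolated molecules. Back in free energy, the same saddle point carries a 23.7 kcal/mol barrier, in free energy, above the complex of both partners. The potential stands in for ωB97M-V/def2-TZVPD.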